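Begin at the reactant end of the path, before any bond has started to change. The step as drawn runs `CC(C)/[CH:2]=[S+:7]/[O-:6].CC(=O)[C:8](C)=[CH2:5]>>CC(=O)[C@@:8]1(C)[C@@H:2](C(C)C)[S:7][O:6][CH2:5]1`. The step drawn here, read from left to right, is a 1,3-dipolar cycloaddition of a sulfine (a thiocarbonyl oxide) to an alkene.

What do you have on the left? Two molecules. The sulfine is `CC(C)/[CH:2]=[S+:7]/[O-:6]`. Its reacting part is a chain of three heavy atoms, running from C2 through S7 to O6. C2 is doubly bonded to S7, S7 carries a formal positive charge, and O6, singly bonded to S7, carries a formal negative charge. What sits on C2? One hydrogen and an isopropyl group. S7 and O6 bear no further group.

The alkene is `[CH2:5]=[C:8](C)C(C)=O`. Its double bond joins C8 to C5. C5 is a methylene end, with two hydrogens and no carbon group. C8 has no hydrogen at all: it bears a methyl group and an acetyl group, so the ketone carbonyl stands directly next to the double bond.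

Which atoms meet? C2 of the sulfine meets C8, the carbon with the methyl and acetyl groups, and O6 meets the methylene end, C5. The new bonds are C2-C8 and O6-C5, so two bonds form. Does anything break outright? No. C2-S7 drops to a single bond, and C8-C5 drops to a single bond. The link between S7 and O6 is drawn single on both sides of the arrow.

On the right stands `CC(=O)[C@:8]1(C)[CH2:5][O:6][S:7][C@@H:2]1C(C)C`. Walk round its ring: C2, S7, O6, C5, C8 and back to C2. That makes five atoms, with sulfur and oxygen as neighbours and no formal charge left on either. C2 still carries its hydrogen and its isopropyl group. C8 still carries its methyl and acetyl groups, and it now has four carbon neighbours. Both C2 and C8 are stereocentres as drawn.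

And between the two ends? At the saddle point the reacting atoms form a ring of five atoms, and the arrangement there is endo, with the acetyl carbonyl s-trans to the reacting C8-C5 double bond.

Energies are electronic, at B3LYP-D3(BJ)/def2-SVP in the gas phase, counted from the complex of the two partners; how far a bond has come means the share made of its change in Wiberg bond order between the path's two ends. 14.1 kcal/mol up to the saddle point, -24.9 kcal/mol from end to end of the path. The saddle point in numbers: C2-C8 2.38 Å (bond order 0.29) and O6-C5 1.93 Å (bond order 0.46). The 299 steps of its class, computed alike, have a median of 37% for how far the two forming bonds have come at the saddle point, and eight of ten lie between 33% and 39%; here it is 39% on the mean: this step lies at the upper edge of that span, within a point of its end. Halved at the median of their reaction energies, -30.6 kcal/mol, these steps show a median of 36% at the saddle points of the more downhill half and of 38% in the other half: in this class the bonds have come less far at the saddle points of the more downhill steps; this step is of the less downhill half. Three classes computed alike, in the order of their median reaction energies, each with that median and with the median of how far the bonds have come at its saddle points: 78 steps of the kind a Diels-Alder reaction with an alkyne as the dienophile: -54.9 kcal/mol, 29%; this step's own class, 299 steps: -30.6 kcal/mol, 37%; 32 steps of the kind a [2+2] cycloreversion of a cyclobutanone to a ketene and an alkene: +22.7 kcal/mol, 52%. In this step's class the bonds have come within 4 points of the class's median in eight of ten or more of the steps: so much to allow for on a next step of the class; less far the more downhill that next step is. A basis as small as def2-SVP describes oxidised sulfur poorly. With the geometries unchanged, a better level, ωB97M-V/def2-TZVP, gives this step a barrier of 22.7 kcal/mol and a reaction energy of -20.9 kcal/mol. At ωB97M-V/def2-TZVP the median reaction energy for this step's class would be about -27 kcal/mol in place of -30.6 kcal/mol.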